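`C[C:2]1(C)[C:1](C(F)F)=[CH:3][CH2:8][S:7]1(=O)=O>>C[C:2](C)=[C:1](C(F)F)[CH:3]=[CH2:8].O=[S:7]=O`

`C[C:2]1(C)[C:1](F)=[CH:3][CH2:8][S:7]1(=O)=O>>C[C:2](C)=[C:1](F)[CH:3]=[CH2:8].O=[S:7]=O`

As drawn, from left to right, either reaction is a cheletropic loss of sulfur dioxide from a 3-sulfolene to a diene.

The difluoromethyl member and the fluoro member share one five-membered ring, built from four carbons and one sulfur. In each reactant, the sulfur S7 bears two doubly bonded oxygens and is joined within the ring to C2 and C8. C2 carries two methyl groups, C8 is a methylene carbon, and C1 and C3 are joined by the ring's double bond. In both members, C2-S7 breaks and C8-S7 breaks, and no new bond forms between atoms that were unconnected. C2-C1 rises to a double bond, C3-C8 rises to a double bond, and C1-C3 drops to a single bond. The one group that is changed sits on C1. The difluoromethyl member has there a carbon bearing two fluorines and one hydrogen, and the fluoro member has a fluorine bonded directly to C1. C1 is bonded to S7 in neither member: it stands next to C2, whose bond to S7 breaks. The diene of each member keeps the two methyl groups on C2 and the changed group on C1, with C8 as its methylene end. S7 leaves with its two oxygens as sulfur dioxide.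

No lower barrier is named where the two lie within 1.0 kcal/mol; all barriers here are electronic energies in the gas phase; the energies at both levels rest on the geometries optimised at B3LYP-D3(BJ)/def2-SVP; both members' barriers are counted from the reactant at its lowest located minimum. At M06-2X/def2-TZVP, the difluoromethyl member has a barrier of 34.6 kcal/mol and the fluoro member one of 33.1 kcal/mol: the fluoro member has the lower barrier, by 1.5 kcal/mol. The difluoromethyl member's barrier stands at 37.0 kcal/mol and the fluoro member's at 35.2 kcal/mol at ωB97M-V/def2-TZVP: the fluoro member has the lower barrier, by 1.8 kcal/mol. The barriers move by +2.4 kcal/mol for the difluoromethyl member and by +2.1 kcal/mol for the fluoro member between M06-2X/def2-TZVP and ωB97M-V/def2-TZVP: the gap (the fluoro member's barrier less the difluoromethyl member's) goes from -1.5 kcal/mol to -1.8 kcal/mol and so moves by 0.3 kcal/mol. Among 443 counted pairs that 300 reactions of the class form, a barrier's move has a median size of 2.1 kcal/mol, a gap's move one of 0.2 kcal/mol, and eight of ten gaps move by no more than 0.4 kcal/mol; of the 281 pairs with a called gap at M06-2X/def2-TZVP the order is the same at ωB97M-V/def2-TZVP for 268, the other way round for none and too close to call for 13; the class's count takes in this pair too. When a further pair of the class is taken up, the gap at ωB97M-V/def2-TZVP is usually found within 0.4 kcal/mol of the gap at M06-2X/def2-TZVP; a barrier by itself moves by 2.1 kcal/mol in the median, at least twice as far as a gap (0.2 kcal/mol); the 0.4 kcal/mol comes from the spread of the gaps' moves and says nothing of the error of either level. With 0.3 kcal/mol, the move of this pair's gap lies within the allowance of 0.4 kcal/mol; the order of the two holds, with the fluoro member the lower at M06-2X/def2-TZVP as at ωB97M-V/def2-TZVP.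

How often such an estimate holds was counted on some computed cases of the class; for further cases it may hold less often.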